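Let us start at the board with `C[C:7]#[C:3]C.CCO[BH:1]OCC>>CCO[B:1](OCC)/[C:7](C)=[CH:3]/C`. C7 and C3 are the two carbons of the triple bond, and each of them carries one methyl group. B1 carries two ethoxy groups, bound through their oxygens, and its third substituent is H1. On the right of the arrow, B1 sits on C7, the former H1 sits on C3, and a double bond joins C7 and C3. The ethoxy groups stay on B1, and each methyl group stays on its carbon. So two bonds form, C7-B1 and C3-H1, and one breaks, B1-H1. The step drawn here, read from left to right, is a hydroboration of an alkyne by a free monomeric borane, boron and hydrogen adding to one side over four centres.

What would a forecaster expect from these structures alone? The forecaster reasoned that the oxygen lone pairs would donate into the empty boron orbital and compete with the alkyne for it. It reasoned that the boron-carbon contact would be less favourable and that the barrier would be raised. Of the two bonds to H1, B1-H1 was expected to begin changing before C3-H1. With the boron-carbon bond largely formed and the hydride in mid-flight, the transition state should sit centrally. The forecaster pictured one concerted stage with one saddle point and no intermediate.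

Now for the calculation, and our conventions come along with it: energies are given in electronic energy at B3LYP-D3(BJ)/def2-SVP in the gas phase, unless something else is named, and a barrier is counted from the complex of the two partners. Bond orders are Wiberg bond orders in the IAO basis.

Along the computed path we look at C7, B1 and H1, and at 3% of the stretch of the path in which the bonds change the electronic energy at B3LYP-D3(BJ)/def2-SVP in the gas phase is 21.5 kcal/mol above the complex of the two partners, with C7-B1 at 2.36 Å (bond order 0.14), C3-H1 at 2.43 Å (0.00), B1-H1 at 1.21 Å (0.92).

Where on the stretch does the transition state lie? The transition state lies at 40% of the stretch of the path in which the bonds change. For that location, the blind forecast that the transition state would be central does not hold: judged by how far the bond changes have come at the transition state, 35% on average (under 40% early, over 60% late), the transition state is early; the per cent of the stretch says where it lies on the way, which is another measure.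

How high is that saddle point? The calculation returns a barrier in electronic energy above the complex of the two partners at ωB97M-V/def2-TZVP//B3LYP-D3(BJ)/def2-SVP in the gas phase that comes to 38.1 kcal/mol. Beside it stands a barrier in electronic energy above the complex of the two partners at B3LYP-D3(BJ)/def2-SVP in the gas phase that comes to 37.3 kcal/mol. The blind forecast of 25.0 kcal/mol for the barrier in electronic energy above the complex of the two partners at B3LYP-D3(BJ)/def2-SVP in the gas phase came out 12.3 kcal/mol too low.

At the saddle point the new bond to watch is C7-B1. C7-B1 is further along than C3-H1 at the transition state, and C7-B1 is further along than B1-H1 at the transition state.

We then follow H1 on its way from B1 to C3: B1-H1 reaches half of its change at 48% of the stretch of the path in which the bonds change, and C3-H1 reaches half of its change at 50% of that stretch. Concerning the sequence, the blind forecast that B1-H1 would change before C3-H1 along the path stays open: the calculation does not settle it. The forecast that the path would run in one stage holds: the path has a single stage.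

Next we turn to C3 and H1 once more, where at 74% of the stretch of the path in which the bonds change the electronic energy at B3LYP-D3(BJ)/def2-SVP in the gas phase is 9.6 kcal/mol above the complex of the two partners, with C7-B1 at 1.55 Å (bond order 0.89), C3-H1 at 1.13 Å (0.82), B1-H1 at 1.77 Å (0.10). The point at 74% of that stretch is not the path's end: its energy stands 45.6 kcal/mol above the minimum at the product end of the path. The step carries a reaction energy of -36.0 kcal/mol in electronic energy between the minima at the two ends of the path at B3LYP-D3(BJ)/def2-SVP in the gas phase.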